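The forecaster saw the drawn structures, the list of bonds that change, the method and the question. It saw no energy, no length and no bond order from the calculation.

What do the structures show? The reactant `C/[CH:5]=[C:9](N)/[CH:3]=[C:8](/N)O` is an open chain of four reacting carbons, C5, C9, C3 and C8. C5 carries a methyl group, C9 an amino group, and C8 both an amino and a hydroxy group. In the product `C[CH:5]1[C:9](N)=[CH:3][C:8]1(N)O` the two ends of that chain are joined. C8-C5 forms, and the four carbons make a ring of four atoms. C8-C3 drops to a single bond, C9-C5 drops to a single bond, and C9-C3 rises to a double bond.

How did the forecaster reach a barrier? The forecaster reasoned that closing such a chain to a four-membered ring costs energy overall. It reasoned that the amino and hydroxy groups stabilise the open chain by conjugation, and that this would be given up at C8 once that carbon becomes tetrahedral. The forecaster thought that the groups on C8 could still support some positive character there at the saddle point. With no acceptor at the other end, it expected the barrier to lie somewhat under that of an unsubstituted chain.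

How did it reach a geometry? The forecaster pictured the two end carbons turning in the same sense and beginning to bond, and it expected a forming bond of the length usual for such a closure. The forecaster argued that the product would be the less stable side, so the transition state should be late.

What does the path look like in the calculation? Here the path runs in one stage, and the saddle point has a single imaginary frequency of 428i cm-1. The geometry there shows C8-C5 measuring 2.20 Å at the transition state, and the finished ring has C8-C5 measuring 1.61 Å at the product end of the path.

How far have the bonds changed at that point? For what comes next, the bond orders are of Wiberg's kind, in the IAO basis and the charges are IAO charges, at B3LYP-D3(BJ)/def2-SVP. The calculation gives C8-C5 with a bond order of 0.44 at the transition state, and C8-C5 stands at 47% of its change in bond order. Around the ring it gives C8-C3 with a bond order of 1.16, C9-C3 with a bond order of 1.48 and C9-C5 with a bond order of 1.22.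

Does charge build up at the two ends? At the start the calculation finds a charge of 0.35 e on C8 at the reactant end of the path and a charge of -0.30 e on C5. At the saddle point it finds a charge of 0.36 e on C8 at the transition state and a charge of -0.28 e on C5.

How high is the climb? On the convention for energies, barriers are counted from the minimum at the reactant end of the path; unless something else is named they are given in electronic energy, in the gas phase, at ωB97M-V/def2-TZVP//B3LYP-D3(BJ)/def2-SVP. The calculation gives a barrier of 41.5 kcal/mol in electronic energy above the minimum at the reactant end of the path at ωB97M-V/def2-TZVP//B3LYP-D3(BJ)/def2-SVP in the gas phase. Across the methods, on this one geometry the barrier in electronic energy above the minimum at the reactant end of the path in the gas phase comes to 41.3 kcal/mol at B3LYP-D3(BJ)/def2-SVP, 42.7 kcal/mol at M06-2X/def2-TZVP and 41.5 kcal/mol at ωB97M-V/def2-TZVP. For the step as a whole it gives a reaction energy of 13.4 kcal/mol in electronic energy between the minima at the two ends of the path at ωB97M-V/def2-TZVP//B3LYP-D3(BJ)/def2-SVP in the gas phase.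

Now the verdicts. On the forming bond, the blind forecast of 2.15 Å for C8-C5 at the transition state came out 0.05 Å too short, which counts as a hit. On the height of the climb, the blind forecast of 38.0 kcal/mol for the barrier in electronic energy above the minimum at the reactant end of the path at ωB97M-V/def2-TZVP//B3LYP-D3(BJ)/def2-SVP in the gas phase came out 3.5 kcal/mol too low. On the place of the saddle point along the path, the blind forecast that the transition state would be late does not hold: this is a central transition state.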